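The bonds to be made and broken, atom by atom, are read off the drawn reaction `C[C:6](=O)[NH:7]C[C:8](O)=[CH2:9]>>C[C:6](=O)[CH2:9][C@@:8]1(O)C[NH:7]1`. What changes in this step is this: a carbon-carbon bond forms, a carbon-nitrogen bond forms, a carbon-nitrogen bond breaks and a carbon-carbon double bond becomes a single bond; the class of this step holds steps that start from one molecule, taken from two public data sets and computed anew, that share one pattern of such changes with it. Of a structure only the changing bonds, and which of them have an atom in common, decide on membership; 10 non-hydrogen atoms is the largest member's size. C6-C9 forms, N7-C8 forms and N7-C6 breaks, and C8-C9 drops to a single bond. The reactant `[CH2:9]=[C:8](O)C[NH:7][C:6](C)=O` is one open chain, an amide whose nitrogen carries an enol side arm. C6 is the carbonyl carbon of the acetyl group: it bears a methyl group and the carbonyl oxygen, and it is tied to N7. N7 carries one hydrogen and a methylene group. That methylene group is joined to C8, which bears a hydroxyl group and holds the double bond out to C9, a terminal methylene end. At the saddle point the reacting atoms C6, N7, C8 and C9 form a ring of four atoms. New in the product `C[C:6](=O)[CH2:9][C@@:8]1(O)C[NH:7]1` is a three-membered ring, an aziridine, made of N7, C8 and the methylene carbon between them. N7 now bears its hydrogen and the two ring carbons. C8 is a ring carbon bearing the hydroxyl group and C9. C9 is now a methylene group between C8 and C6, and C6 is a ketone carbon with its methyl group and oxygen. Gas phase, electronic energies, barriers from the minimum at the reactant end of the path; the geometries come from B3LYP-D3(BJ)/def2-SVP. At B3LYP-D3(BJ)/def2-SVP this step's barrier is 71.6 kcal/mol, at ωB97M-V/def2-TZVP 70.2 kcal/mol: a move by -1.4 kcal/mol. Eight of ten of the 182 steps of its class computed alike show a move between -3.8 kcal/mol and +2.4 kcal/mol, with a median of -1.7 kcal/mol: this step lies inside that span. A median move of -1.7 kcal/mol is less than the scatter around it: the allowance counts for more than the median; for a next step computed alike expect the barrier at ωB97M-V/def2-TZVP within 4.1 kcal/mol of its barrier at B3LYP-D3(BJ)/def2-SVP plus the class's median: eight of ten or more of the counted steps lay inside. Taken as it is, this step's barrier at B3LYP-D3(BJ)/def2-SVP misses the one at ωB97M-V/def2-TZVP by 1.4 kcal/mol; with the median added it reads 69.9 kcal/mol and misses by 0.3 kcal/mol: within the allowance. This step is itself among the 182 steps counted.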